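In `N/[CH:6]=[C:8](/[OH:2])[CH:7]=O>>[H]/[O+:2]=[C-:8]/[CH:6](N)[CH:7]=O`, the bond to be made is C7-C6 and the bond to be broken is C8-C7. The bonds that change in this step: a carbon-carbon bond forms, a carbon-carbon bond breaks, a carbon-oxygen single bond becomes a double bond and a carbon-carbon double bond becomes a single bond; the members of its class, steps that start from one molecule, drawn from a public data set and recomputed here, share this pattern. Of a structure only the changing bonds, and which of them have an atom in common, decide on membership; 10 non-hydrogen atoms is the largest member's size. The reactant is at once an enol, an enamine and an aldehyde, built on a chain of three carbons. C6 carries the amino group and one hydrogen and is joined by a double bond to C8. C8 carries the hydroxyl group, whose oxygen is O2, and is joined by a single bond to C7. C7 is the carbon of the formyl group, with one hydrogen and a doubly bonded oxygen. The formyl group changes its carbon in this step, from C8 to C6. C8-C6 drops to a single bond and C8-O2 rises to a double bond. At the saddle point C6, C7 and C8 form a three-membered ring, and O2 lies outside it. New in the product is a C6 that bears the amino group, the formyl group, one hydrogen and C8. C8 now bears only C6 and O2 and carries a formal negative charge, while O2 bears its hydrogen and a formal positive charge. Electronic energies in the gas phase, barriers from the minimum at the reactant end of the path; both levels on geometries from B3LYP-D3(BJ)/def2-SVP. -5.6 kcal/mol: by so much this step's barrier moves from B3LYP-D3(BJ)/def2-SVP, 67.1 kcal/mol, to ωB97M-V/def2-TZVP, 61.5 kcal/mol. Eight of ten of the 73 steps of its class computed alike show a move between -4.4 kcal/mol and -0.3 kcal/mol, with a median of -2.7 kcal/mol: this step lies under the lower end of that span. The barrier at ωB97M-V/def2-TZVP of a next step computed alike is estimated by its barrier at B3LYP-D3(BJ)/def2-SVP with the class's median added, give or take 2.4 kcal/mol: in the class itself that held for eight of ten or more of the steps. Left as it stands, this step's 67.1 kcal/mol at B3LYP-D3(BJ)/def2-SVP lies 5.6 kcal/mol from its barrier at ωB97M-V/def2-TZVP; adding the median gives 64.4 kcal/mol and leaves 2.9 kcal/mol: outside the allowance. The 73 steps counted include this step.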